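What did the forecaster have in front of it? It had the structures, the bonds that change, the level and the medium. It had no number of the calculation. The same view, as drawn: `c1(CO)cc(=O)c(c([C@@H](c2ccccc2)[N:1](Cc2ccccc2)CCC[CH2:6][Br:3])o1)O>>C(c1oc([C@@H](c2ccccc2)[N+:1]2([CH2:6]CCC2)Cc2ccccc2)c(c(=O)c1)O)O.[Br-:3]`. The step is a displacement of bromide by an amine of the same chain, which closes a ring.

I read the drawing. N1 carries three groups: a benzyl group, a chain of four carbons and a methine carbon. That methine carbon bears a phenyl ring and the pyranone ring. The chain stops at C6, and C6 holds Br3. N1-C6 forms. C6-Br3 breaks. The product carries a new five-membered ring and a positive charge, and bromide is the second product.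

Now the forecaster's reasoning. The forecaster reasoned that the lone pair on N1 should attack C6 from the back and expel bromide. The forecaster judged that charge separation in the gas phase should push the barrier up. It thought that the closure of a five-membered ring should pull the barrier down, and that bromide should help as a good leaving group. It reasoned that quaternisation would squeeze the groups on N1 together and raise the barrier somewhat. The forecaster pictured a late transition state with much of the charge transfer complete. It expected C6-Br3 to be stretched well beyond its normal length. It expected N1-C6 to be well advanced, but that bond should stay longer than in a finished product.

Now the calculation. Behind both energies and geometries stands OrbMol v2, a neural network potential. The zero is the minimum at the start of the path, with gas-phase electronic energy.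

How high does the barrier lie? The calculation returns a barrier of 20.0 kcal/mol. The blind forecast of 23.0 kcal/mol for the barrier lay 3.0 kcal/mol too high. The path was followed from one initial conformer.

How does the step balance? I find a reaction energy that comes to -1.8 kcal/mol between the two end minima, where the products remain together as an ion pair.

Now the geometry, bond by bond. The Wiberg bond orders were computed with GFN2-xTB.

I take C6-Br3 next. My reference for that bond is a C6-Br3 distance of 1.96 Å at the path's reactant end. I set beside it a bond order of 0.56 for C6-Br3 at the saddle. Then comes a C6-Br3 distance of 2.49 Å in the transition state. The guess of 2.50 Å for C6-Br3 lay 0.01 Å too long.

Now N1-C6. My reference here is an N1-C6 distance of 1.54 Å at the path's end. I write down a bond order of 0.29 for N1-C6 in the transition state. That leaves an N1-C6 distance of 2.12 Å at the saddle. The guess of 2.05 Å for N1-C6 ended up 0.07 Å too short. By the two bond orders, the transition state lies earlier than the late one that the forecaster pictured. The potential was trained to match ωB97M-V in def2-TZVPD.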